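Let us start with what is drawn. The azide `C=CC[N:1]=[N+:6]=[N-:4]` carries an allyl group on N1, with N6 in the middle and N4 at the free end. The alkyne `[CH:2]#[C:5]C(F)(F)F` has the trifluoromethyl group on C5 and only a hydrogen on C2. In the product `C=CC[n:1]1[cH:2][c:5](C(F)(F)F)[n:4][n:6]1` a five-membered ring has appeared. N1-C2 forms and N4-C5 forms in the same step.

From the structures alone, the forecaster reasoned that the trifluoromethyl group would make the alkyne a better partner for the azide's terminal nitrogen. It reasoned that the allyl group would do little electronically. The forecaster thought that bending the azide and distorting the alkyne should cost energy, and that the fluorinated group should trim the usual price. For the reaction energy, the forecaster argued that trading pi bonds for two sigma bonds and a ring should release a great deal.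

Now we need a convention: unless something else is named, an energy here is an electronic energy at ωB97M-V/def2-TZVP on geometries from B3LYP-D3(BJ)/def2-SVP in the gas phase, and a barrier is counted from the separated molecules. For our saddle point the calculation gives a 15.9 kcal/mol barrier in electronic energy above the separated molecules at ωB97M-V/def2-TZVP//B3LYP-D3(BJ)/def2-SVP in the gas phase. On that height, the blind forecast of 18.0 kcal/mol for the barrier in electronic energy above the separated molecules at ωB97M-V/def2-TZVP//B3LYP-D3(BJ)/def2-SVP in the gas phase was 2.1 kcal/mol too high. Across the whole step we have a reaction energy in electronic energy between the separate, relaxed molecules of the two sides at ωB97M-V/def2-TZVP//B3LYP-D3(BJ)/def2-SVP in the gas phase that comes to -80.7 kcal/mol. The blind forecast of -62.0 kcal/mol for the reaction energy in electronic energy between the separate, relaxed molecules of the two sides at ωB97M-V/def2-TZVP//B3LYP-D3(BJ)/def2-SVP in the gas phase was 18.7 kcal/mol too high.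

That is one way of quoting the barrier, and we walk through the kinds of energy next. With vibrations in their ground state, going from electronic energy to electronic energy with zero-point energy at B3LYP-D3(BJ)/def2-SVP in the gas phase moves the barrier, counted from the separated molecules, by 0.7 kcal/mol, which counts as about the same. The enthalpy of activation is the difference in heat content between saddle point and starting point, thermal energy included. Here going from electronic energy to enthalpy at B3LYP-D3(BJ)/def2-SVP in the gas phase moves the barrier, counted from the separated molecules, by 0.3 kcal/mol, which counts as about the same. The free energy is another matter, and we write down a 28.5 kcal/mol barrier in free energy (harmonic, 1 atm) above the separated molecules at ωB97M-V/def2-TZVP//B3LYP-D3(BJ)/def2-SVP in the gas phase. Treating the soft vibrations differently, we get a 29.3 kcal/mol barrier in free energy (low modes after Grimme, 1 atm) above the separated molecules at ωB97M-V/def2-TZVP//B3LYP-D3(BJ)/def2-SVP in the gas phase. Changing the standard state of the harmonic value leaves us with a 26.6 kcal/mol barrier in free energy (harmonic, 1 M) above the separated molecules at ωB97M-V/def2-TZVP//B3LYP-D3(BJ)/def2-SVP in the gas phase.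

From where do we count? The two partners can meet in a complex on the way to the saddle point, and from there we find a 19.0 kcal/mol barrier in electronic energy above the complex of the two partners at ωB97M-V/def2-TZVP//B3LYP-D3(BJ)/def2-SVP in the gas phase. In free energy the same starting point gives a 22.0 kcal/mol barrier in free energy (harmonic, 1 atm) above the complex of the two partners at ωB97M-V/def2-TZVP//B3LYP-D3(BJ)/def2-SVP in the gas phase.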